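`COC(=O)[N:1]1[O:8][CH2:5]1`

A: Start with the bonds. C5-N1 breaks, and that is the only bond lost. The carbon-oxygen partner C5-O8 stays joined; drawn single in the reactant, it rises to a double bond in the product, as does the bond from N1 to the carbonyl carbon, while the carbonyl C=O drops to a single bond.

B: Let me see the species.

A: The reactant is `COC(=O)[N:1]1[O:8][CH2:5]1`, a three-membered ring of N1, O8 and C5, with a methyl ester group on N1. The product is `CO/C([O-])=[N:1]\[O+:8]=[CH2:5]`, an open chain.

B: So N1 keeps O8, and C5 ends up as a terminal methylene on O8. As drawn, O8 carries a positive formal charge, and the negative one sits on the oxygen of the former carbonyl group.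

A: Yes. One neutral ring goes to one open species with separated formal charges, all in a single step.

B: Where do the geometries come from?

A: The saddle point and the minima on both sides of it were optimised at B3LYP-D3(BJ)/def2-SVP in the gas phase. Every other level is a single point on those structures.

B: Then two things are open. How high is the climb to the saddle point? And what happens to that number when another level is put on the same set of structures?

A: The convention comes before any energy: barriers are counted from the minimum at the reactant end of the path; unless something else is named they are given in electronic energy, in the gas phase, at B3LYP-D3(BJ)/def2-SVP.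

B: Take the levels in order, beginning with the one that keeps the basis set.

A: There, set against B3LYP-D3(BJ)/def2-SVP, B3LYP/def2-SVP//B3LYP-D3(BJ)/def2-SVP moves the barrier, counted from the minimum at the reactant end of the path, by 0.5 kcal/mol, which counts as about the same, both in electronic energy in the gas phase.

B: Now the two levels with the other basis set.

A: For one of them, set against B3LYP-D3(BJ)/def2-SVP, M06-2X/def2-TZVP//B3LYP-D3(BJ)/def2-SVP raises the barrier, counted from the minimum at the reactant end of the path, by 6.8 kcal/mol, both in electronic energy in the gas phase.

B: And the remaining one?

A: Here, set against B3LYP-D3(BJ)/def2-SVP, ωB97M-V/def2-TZVP//B3LYP-D3(BJ)/def2-SVP raises the barrier, counted from the minimum at the reactant end of the path, by 3.6 kcal/mol, both in electronic energy in the gas phase.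

B: Those are the shifts. What are the barriers themselves, in that same order?

A: For the opening of the ring, the barrier in electronic energy above the minimum at the reactant end of the path in the gas phase, always with the saddle point and the minima on both sides as optimised at B3LYP-D3(BJ)/def2-SVP, comes to 43.0 kcal/mol at B3LYP-D3(BJ)/def2-SVP, 43.5 kcal/mol at B3LYP/def2-SVP, 49.8 kcal/mol at M06-2X/def2-TZVP and 46.6 kcal/mol at ωB97M-V/def2-TZVP.

B: The product was drawn with separated charges. Where does it lie in energy against the ring?

A: At the geometry's own level the calculation finds a 26.4 kcal/mol reaction energy in electronic energy between the minima at the two ends of the path at B3LYP-D3(BJ)/def2-SVP in the gas phase.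

B: And the single points?

A: Keeping the order, next comes a 26.8 kcal/mol reaction energy in electronic energy between the minima at the two ends of the path at B3LYP/def2-SVP//B3LYP-D3(BJ)/def2-SVP in the gas phase.

B: Go on.

A: Then we have a 36.1 kcal/mol reaction energy in electronic energy between the minima at the two ends of the path at M06-2X/def2-TZVP//B3LYP-D3(BJ)/def2-SVP in the gas phase.

B: And the fourth?

A: The computed value is a 36.1 kcal/mol reaction energy in electronic energy between the minima at the two ends of the path at ωB97M-V/def2-TZVP//B3LYP-D3(BJ)/def2-SVP in the gas phase.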